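Looking at `C(c1cccc(c1)-c1cc(C)ccc1)Oc1ccc(cc1)C#C[C@]([NH2+:9]CCC)([O-:6])OCC(F)(F)F.c1[nH:7][c:1](ccc1)=[O:3]>>c1cc(ccc1C#C[C@]([OH:6])(OCC(F)(F)F)[NH:9]CCC)OCc1cccc(-c2cc(ccc2)C)c1.[n:7]1cccc[c:1]1[OH:3]`, the forecaster thought that separated charges on atoms bonded to the same carbon would be very poorly stabilised in the gas phase. The step is a proton relay by way of 2-pyridone which converts a zwitterionic tetrahedral adduct into the neutral one. As drawn, O6-H7 and H9-O3 form, while N9-H9 and N7-H7 break, so H7 leaves the pyridone for O6 and H9 leaves N9 for O3.

The forecaster reasoned that the substrate would be a high-energy species held in a shallow basin. It expected O6 to remain strongly basic and N9 to remain fairly acidic. The forecaster expected the pyridone to bridge the two charged sites through short contacts that would stretch N7-H7 and N9-H9. It reasoned that neutralising the charges would release far more energy than tautomerising the pyridone would cost. The forecaster expected the protons to do the moving and the heavy atoms to stay nearly in place. From these points the forecaster inferred a figure for the barrier.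

For H9 the forecaster reasoned along a further line. The forecaster pictured H7 moving toward O6 first, since the alkoxide should be the strongest driving force. It expected that shift to make O3 more basic. The forecaster pictured the transition state as H9 beginning to leave N9. It reasoned that so exothermic a step should have an early transfer, with H9 nearer N9 than O3. The forecaster judged N9-H9 to be moderately stretched.

All of that is reasoning from a drawing. What has to be known to check it? Two things: how high the barrier is, and where H9 stands at the transition state. A height means nothing until its terms are fixed. For what comes now, values are gas-phase electronic energy, counted from the reactant-side minimum; in that minimum the molecules form a single complex. The neural network potential OrbMol v2 gave the energies and coordinates.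

How high is the climb? The computation shows a barrier of 5.3 kcal/mol. The blind guess of 3.0 kcal/mol for the barrier proved 2.3 kcal/mol too low. And how do the products compare with the reactants? Computed for this step is a -2.4 kcal/mol reaction energy, from the first minimum to the last, the products staying together as one complex. At this level, and between these minima, the step is less exothermic than the forecaster expected. The start is one located arrangement of the partners, in one conformer, which need not be the lowest.

Next, what becomes of H7? The optimised structures have an N7-H7 distance of 1.05 Å at the start of the path and N7-H7 at 1.35 Å at the transition state. Its new partner shows O6-H7 at 1.15 Å at the saddle and O6-H7 at 0.99 Å at the path's product end.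

A length is one measure of a bond, and a sceptic wants a second. Here, Wiberg bond orders were computed with GFN2-xTB. Around H7 the calculation places N7-H7 with a bond order of 0.35 at the saddle and O6-H7 with a bond order of 0.51. On the ring of the pyridone there is O3-C1 with a bond order of 1.37. For H9 there are N9-H9 with a bond order of 0.63 and H9-O3 with a bond order of 0.25.

That leaves the lengths at H9. N9-H9 breaks in this step. The optimised structures have an N9-H9 separation of 1.05 Å at the reactant end of the path and N9-H9 at 1.14 Å in the transition structure. The guess of 1.20 Å for N9-H9 ended up 0.06 Å too long.

H9-O3 forms in the same step. Computed for this bond are H9-O3 at 1.00 Å at the path's product end and H9-O3 at 1.40 Å at the saddle. The guess of 1.36 Å for H9-O3 came out 0.04 Å too short. The potential was trained to match ωB97M-V/def2-TZVPD. To match DFT on like steps, the energy of the saddle point was lowered by three tenths of a kcal/mol. Zero-point energy is missing from the electronic energies, and a hydrogen moves in this step.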